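In `C/[N+:4]([CH2-:5])=[CH:6]\C#N.CN(C)[CH:1]=[CH2:7]>>CN(C)[C@@H:1]1[CH2:5][N:4](C)[C@H:6](C#N)[CH2:7]1`, two bonds have to be made, C6-C7 and C5-C1, and none has to be broken. The step drawn here, read from left to right, is a 1,3-dipolar cycloaddition of an azomethine ylide to an alkene. The dipole `[CH2-:5]/[N+:4](C)=[CH:6]/C#N` is a chain of three atoms, C5, N4 and C6. N4 carries a methyl group and the formal positive charge, and it is drawn with a double bond to C6, a carbon bearing one hydrogen and a cyano group. C5 is a methylene carbon with the formal negative charge. The alkene `[CH2:7]=[CH:1]N(C)C` has two carbons: C1 bears one hydrogen and a dimethylamino group, and C7 is a terminal methylene. The C7-C1 double bond drops to a single bond, and the carbon-nitrogen double bond of the dipole becomes a single bond in the product `CN(C)[C@H:1]1[CH2:7][C@@H:6](C#N)[N:4](C)[CH2:5]1`. New in that product is a saturated five-membered ring of N4, C5, C1, C7 and C6, a pyrrolidine with a neutral nitrogen. C1 and C6 are now stereocentres, each bonded to a ring carbon through a new bond.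

Barriers from the separated molecules, in electronic energy, in the gas phase, on geometries optimised at B3LYP-D3(BJ)/def2-SVP. 9.5 kcal/mol at M06-2X/def2-TZVP, 8.7 kcal/mol at ωB97M-V/def2-TZVP: this step's barrier moves by -0.8 kcal/mol between the two. The class's own record, 61 steps computed alike: a median move of -0.3 kcal/mol, eight of ten from -0.7 kcal/mol to 0.0 kcal/mol: this step lies under the lower end of that span. In the median the class hardly moves, by -0.3 kcal/mol: what matters is the allowance; what carries over to a next step computed alike is the barrier at M06-2X/def2-TZVP plus the class's median, with an allowance of 0.4 kcal/mol, as an estimate of the barrier at ωB97M-V/def2-TZVP: of the steps counted, eight of ten or more bear that out. This step's own barriers, 9.5 kcal/mol at M06-2X/def2-TZVP and 8.7 kcal/mol at ωB97M-V/def2-TZVP, differ by 0.8 kcal/mol; adding the median gives 9.2 kcal/mol and leaves 0.5 kcal/mol: outside the allowance. This step is itself among the 61 steps counted.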